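In `C[CH:2](C)[C:4]1([Se@@:5](C)=[O:9])CCCC1>>C[C:2](C)=[C:4]1CCCC1.C[Se:5][OH:9]`, the left side has C4 as a member of a five-membered carbon ring. C4 also bears Se5, and Se5 carries a methyl group and O9. Next to C4 stands C2, which holds two methyl groups and H2. The right side holds two molecules: in one, C2 and C4 are joined by a double bond; in the other, Se5 keeps its methyl group and O9 carries the former H2. H2-O9 forms, H2-C2 breaks and C4-Se5 breaks, and C2-C4 rises to a double bond while Se5-O9 drops to a single bond in the same step.

As drawn, from left to right, this step is a selenoxide syn elimination.

The saddle point of this step and the minima on both sides were optimised at B3LYP-D3(BJ)/def2-SVP in the gas phase, and every other level below is a single point on those geometries. How high is the barrier of this step? Does the reaction energy stay on one side of zero from level to level? And how far does each single point stand from the level of the geometry?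

Throughout, energies are given in electronic energy at B3LYP-D3(BJ)/def2-SVP in the gas phase and a barrier is counted from the reactant at its lowest located minimum, unless something else is named. The calculation gives a barrier of 17.7 kcal/mol in electronic energy above the reactant at its lowest located minimum at B3LYP-D3(BJ)/def2-SVP in the gas phase. The balance of the step comes to a reaction energy of -0.2 kcal/mol in electronic energy between the separate, relaxed molecules of the two sides at B3LYP-D3(BJ)/def2-SVP in the gas phase.

Now the single points, one after another. Here the step has a barrier of 18.7 kcal/mol in electronic energy above the reactant at its lowest located minimum at B3LYP/6-31G(d)//B3LYP-D3(BJ)/def2-SVP in the gas phase. Its balance comes to a reaction energy of -10.0 kcal/mol in electronic energy between the separate, relaxed molecules of the two sides at B3LYP/6-31G(d)//B3LYP-D3(BJ)/def2-SVP in the gas phase. As a shift, from B3LYP-D3(BJ)/def2-SVP to B3LYP/6-31G(d)//B3LYP-D3(BJ)/def2-SVP the barrier, counted from the reactant at its lowest located minimum, moves by 1.0 kcal/mol: the two values count as about the same; both barriers are in electronic energy in the gas phase.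

The next single point brings a change of basis set. For the step, this single point yields a barrier of 19.8 kcal/mol in electronic energy above the reactant at its lowest located minimum at B3LYP-D3(BJ)/def2-TZVP//B3LYP-D3(BJ)/def2-SVP in the gas phase. The balance stands at a reaction energy of -1.1 kcal/mol in electronic energy between the separate, relaxed molecules of the two sides at B3LYP-D3(BJ)/def2-TZVP//B3LYP-D3(BJ)/def2-SVP in the gas phase. Expressed as a shift, from B3LYP-D3(BJ)/def2-SVP to B3LYP-D3(BJ)/def2-TZVP//B3LYP-D3(BJ)/def2-SVP the barrier, counted from the reactant at its lowest located minimum, rises by 2.1 kcal/mol; both barriers are in electronic energy in the gas phase.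

A second functional then enters, on the basis set of the geometry. The step now has a barrier of 20.1 kcal/mol in electronic energy above the reactant at its lowest located minimum at PBE0-D3(BJ)/def2-SVP//B3LYP-D3(BJ)/def2-SVP in the gas phase. Its balance comes out as a reaction energy of 2.7 kcal/mol in electronic energy between the separate, relaxed molecules of the two sides at PBE0-D3(BJ)/def2-SVP//B3LYP-D3(BJ)/def2-SVP in the gas phase. In terms of the shift, from B3LYP-D3(BJ)/def2-SVP to PBE0-D3(BJ)/def2-SVP//B3LYP-D3(BJ)/def2-SVP the barrier, counted from the reactant at its lowest located minimum, rises by 2.4 kcal/mol; both barriers are in electronic energy in the gas phase.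

The closing single point pairs that second functional with the basis set met above. The single point assigns the step a barrier of 22.2 kcal/mol in electronic energy above the reactant at its lowest located minimum at PBE0-D3(BJ)/def2-TZVP//B3LYP-D3(BJ)/def2-SVP in the gas phase. The balance is a reaction energy of 2.9 kcal/mol in electronic energy between the separate, relaxed molecules of the two sides at PBE0-D3(BJ)/def2-TZVP//B3LYP-D3(BJ)/def2-SVP in the gas phase. As the final shift, from B3LYP-D3(BJ)/def2-SVP to PBE0-D3(BJ)/def2-TZVP//B3LYP-D3(BJ)/def2-SVP the barrier, counted from the reactant at its lowest located minimum, rises by 4.5 kcal/mol; both barriers are in electronic energy in the gas phase.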